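How far does the barrier of a step like this shift between two kinds of calculation, and what can I allow for on a next step of the same sort?

Take the step as drawn: `[H]/N=[C:8](\C(N)=O)[OH:3].C=[C:6]=[NH:7]>>[H]/N=[C:8](\C(N)=O)[NH:7][C:6](=C)[OH:3]`. A carbon-nitrogen bond forms, a carbon-oxygen bond forms, a carbon-oxygen bond breaks and a carbon-nitrogen double bond becomes a single bond: this step and the other members of its class, steps that start from two molecules, taken from a public data set and computed anew, share this pattern of bonds. In the steps of one class the same bonds change and the same ones share an atom; the members have at most 10 non-hydrogen atoms.

Start with what sits on the reacting atoms. In the first molecule, C8 carries the hydroxyl group of O3, a double bond to an imine nitrogen with its own hydrogen, and a primary amide group attached through the amide carbon. The second molecule is a chain of three heavy atoms: a methylene end, then C6, then N7. C6 is double-bonded to both neighbours and bears no hydrogen, and N7 bears one hydrogen. Between these two molecules the N7-C8 bond forms and the C6-O3 bond forms. The C8-O3 bond breaks, and N7-C6 drops to a single bond. At the saddle point the reacting atoms C6, N7, C8 and O3 form a ring of four atoms. New in the product is a nitrogen link: N7 joins C8 to C6. C8 now bears N7 where it bore O3, and C6 bears the hydroxyl group beside its double bond to the methylene end.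

Electronic energies in the gas phase, barriers from the separated molecules; both levels on geometries from B3LYP-D3(BJ)/def2-SVP. This step's barrier is 57.3 kcal/mol at B3LYP-D3(BJ)/def2-SVP and 59.8 kcal/mol at ωB97M-V/def2-TZVP: it moves by +2.5 kcal/mol. That move has a median of +4.3 kcal/mol in its class (70 steps computed alike) and runs from +2.3 kcal/mol to +7.9 kcal/mol in eight of ten: this step lies inside that span. A next step of this class computed alike: its barrier at B3LYP-D3(BJ)/def2-SVP plus the class's median, give or take 3.6 kcal/mol, is what to expect at ωB97M-V/def2-TZVP: it held in eight of ten or more of these steps. For this step the sum of 57.3 kcal/mol and the median is 61.6 kcal/mol; the barrier at ωB97M-V/def2-TZVP is 59.8 kcal/mol, 1.8 kcal/mol away, within the allowance; without the median the distance is 2.5 kcal/mol. This step is itself among the 70 steps counted.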